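What is on the page comes before anything else: `CC(C)/[CH:9]=[S+:6]/[O-:8].C[C:2]#[C:7]c1ccco1>>CC(C)[C@@H:9]1[S:6][O:8][C:7](c2ccco2)=[C:2]1C`. C9 carries one hydrogen and an isopropyl group and is doubly bonded to S6, which in turn carries O8; the drawn charges are a plus on S6 and a minus on O8. The alkyne has a methyl group on C2 and a furan ring on C7. What has to change? Two bonds form, C9-C2 and O8-C7. C9-S6 drops to a single bond, and C2-C7 drops to a double bond. The product as drawn holds a five-membered ring of C9, S6, O8, C7 and C2, with the methyl group and the furan ring still on the two carbons of that double bond. The step drawn here, read from left to right, is a 1,3-dipolar cycloaddition of a sulfine (a thiocarbonyl oxide) to an alkyne.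

Before trusting any energy for this step, a sceptic asks where the structures come from. The saddle point and the minima on both sides were optimised at B3LYP-D3(BJ)/def2-SVP, and every other level here is a single point on those geometries. Two questions are open. How high is the saddle point at each level? And how far does the number differ from one level to the next?

One convention comes first: what follows is electronic energy at B3LYP-D3(BJ)/def2-SVP in the gas phase wherever nothing else is named, with each barrier counted from the separated molecules. The geometry's own level yields a barrier of 13.1 kcal/mol in electronic energy above the separated molecules at B3LYP-D3(BJ)/def2-SVP in the gas phase. Is that number tied to its basis set? The next single point, with the functional kept and the basis set changed, comes to a barrier of 13.0 kcal/mol in electronic energy above the separated molecules at B3LYP-D3(BJ)/6-31G(d)//B3LYP-D3(BJ)/def2-SVP in the gas phase. Now a new functional on that basis set: the calculation arrives at a barrier of 18.0 kcal/mol in electronic energy above the separated molecules at M06-2X/6-31G(d)//B3LYP-D3(BJ)/def2-SVP in the gas phase. The last single point, with a further functional and a further basis set, brings a barrier of 25.9 kcal/mol in electronic energy above the separated molecules at ωB97X-D/def2-TZVP//B3LYP-D3(BJ)/def2-SVP in the gas phase.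

What separates the two sides of the step, at the same levels and in the same order? The geometry's own level has a -63.8 kcal/mol reaction energy in electronic energy between the separate, relaxed molecules of the two sides at B3LYP-D3(BJ)/def2-SVP in the gas phase. The first single point brings a -61.6 kcal/mol reaction energy in electronic energy between the separate, relaxed molecules of the two sides at B3LYP-D3(BJ)/6-31G(d)//B3LYP-D3(BJ)/def2-SVP in the gas phase. The second brings a -67.7 kcal/mol reaction energy in electronic energy between the separate, relaxed molecules of the two sides at M06-2X/6-31G(d)//B3LYP-D3(BJ)/def2-SVP in the gas phase, and the third a -48.4 kcal/mol reaction energy in electronic energy between the separate, relaxed molecules of the two sides at ωB97X-D/def2-TZVP//B3LYP-D3(BJ)/def2-SVP in the gas phase.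

A careful reader still wants each gap in the barrier stated on its own, counted from the geometry's own level. Take the first single point: going from B3LYP-D3(BJ)/def2-SVP to B3LYP-D3(BJ)/6-31G(d)//B3LYP-D3(BJ)/def2-SVP, in electronic energy in the gas phase, moves the barrier, counted from the separated molecules, by 0.1 kcal/mol, which counts as about the same. On to the second: going from B3LYP-D3(BJ)/def2-SVP to M06-2X/6-31G(d)//B3LYP-D3(BJ)/def2-SVP, in electronic energy in the gas phase, raises the barrier, counted from the separated molecules, by 4.9 kcal/mol. And for the third: going from B3LYP-D3(BJ)/def2-SVP to ωB97X-D/def2-TZVP//B3LYP-D3(BJ)/def2-SVP, in electronic energy in the gas phase, raises the barrier, counted from the separated molecules, by 12.8 kcal/mol.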